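Straight off the drawing, `Fc1cc(F)c[n:6]c1.C[C:3]1(C(F)(F)F)[O:7][O:4]1>>Fc1cc(F)c[n+:6]([O-:7])c1.C[C:3](C(F)(F)F)=[O:4]`, the groups at the reacting atoms are these: C3 carries a methyl group and a trifluoromethyl group, while N6 has just its two ring bonds, with a ring carbon bearing hydrogen on each side.

The step drawn here, read from left to right, is an oxidation of a pyridine at nitrogen to its N-oxide by a dioxirane.

The pyridine is a six-membered ring of N6 and five carbons. Each ring carbon next to N6 is bonded to a carbon bearing fluorine, and the carbon opposite N6 bears hydrogen. Nothing in this molecule carries a formal charge. The dioxirane is a three-membered ring of C3, O7 and O4: the two oxygens are joined to each other by a single bond, each is joined to C3 by a single bond, and neither bears anything outside the ring.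

Of the two ring oxygens, O7 is the one that passes to the pyridine. Three drawn changes make that happen: N6-O7 forms, O7-O4 breaks and O7-C3 breaks. With those two bonds gone, the three-membered ring is open, O4-C3 rises to a double bond, and the second product is a ketone with C3 as its carbonyl carbon. In the first product N6 bears O7 as a new substituent, with a formal plus charge on N6 and a formal minus charge on O7.

Barriers from the separated molecules, in electronic energy, in the gas phase, on geometries optimised at B3LYP-D3(BJ)/def2-SVP. This step's barrier reads 5.7 kcal/mol at B3LYP-D3(BJ)/def2-SVP and 7.5 kcal/mol at B3LYP-D3(BJ)/def2-TZVP, a move by +1.8 kcal/mol. In its class the 33 steps computed alike have a median move of +0.9 kcal/mol; the middle eight tenths reach from +0.2 kcal/mol to +2.2 kcal/mol: this step lies inside that span. A median move of +0.9 kcal/mol is less than the scatter around it: the allowance counts for more than the median; what carries over to a next step computed alike is the barrier at B3LYP-D3(BJ)/def2-SVP plus the class's median, with an allowance of 1.3 kcal/mol, as an estimate of the barrier at B3LYP-D3(BJ)/def2-TZVP: among the steps counted the allowance covered eight of ten or more. This step's own barriers, 5.7 kcal/mol at B3LYP-D3(BJ)/def2-SVP and 7.5 kcal/mol at B3LYP-D3(BJ)/def2-TZVP, differ by 1.8 kcal/mol; adding the median gives 6.6 kcal/mol and leaves 0.9 kcal/mol: within the allowance. The 33 steps counted include this step.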